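Both members start from `C[C:3](F)=[C:6]=O`, where C3 carries a methyl group and a fluorine and C6 is the carbonyl carbon. Its partner is `O=[C:5]=[CH:8]Br` in the bromo member and `CO[CH:8]=[C:5]=O` in the methoxy member. The two reactions differ in the group on C8, bromine in one and methoxy in the other. C8 is itself a reacting atom: C8-C6 forms, and C5-C3 forms as well, with C5 the carbonyl carbon next to C8. In the product the four carbons C3, C5, C8 and C6 make a ring.

What should a group on C8 do to the barrier? The forecaster reasoned that the barrier would depend mostly on the nucleophilicity of C8 and the electrophilicity of C6. It reasoned, mistakenly, that methoxy would donate strongly into C8 and make that carbon markedly more nucleophilic; a methoxy group on a double bond pushes π density toward the far carbon, here C5. It judged bromine to be a much weaker donor. It thought the fluorine on C3 would leave C6 electrophilic enough to pair well with a donor. The forecaster expected the methoxy member to have the lower barrier and guessed at the gap between the two.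

Barriers are counted from the separated molecules; unless something else is named they are given in electronic energy, in the gas phase, at ωB97M-V/def2-TZVP//B3LYP-D3(BJ)/def2-SVP. The blind forecast that the methoxy member would have the lower barrier holds: the barrier in electronic energy above the separated molecules at ωB97M-V/def2-TZVP//B3LYP-D3(BJ)/def2-SVP in the gas phase for the methoxy member, 5.2 kcal/mol, is lower than that for the bromo member, 9.3 kcal/mol. As for the size of the gap, the blind forecast of 3.0 kcal/mol for the gap by which the methoxy member would lie below the other, both barriers taken in electronic energy above the separated molecules at ωB97M-V/def2-TZVP//B3LYP-D3(BJ)/def2-SVP in the gas phase, came out 1.1 kcal/mol too small, which counts as a hit.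

What separates the two members in the calculation? Read from one member to the other, the barrier in electronic energy above the separated molecules at ωB97M-V/def2-TZVP//B3LYP-D3(BJ)/def2-SVP in the gas phase of the methoxy member lies 4.1 kcal/mol below that of the bromo member.

How far has each forming bond come at the saddle point? The varied group sits on C8. The bond to ask about next is C8-C6, with C5-C3 beside it. By bond order is meant the Wiberg bond order in the IAO basis, at B3LYP-D3(BJ)/def2-SVP. At the transition state of the bromo member, C8-C6 is further along than C5-C3, and at the transition state of the methoxy member, C5-C3 is less advanced than C8-C6. The transition state is early in both members. Set side by side, the two members are about the same in the mean share of their change in bond order that the two forming bonds have made, the share of its change in bond order that C8-C6 has made, the share of its change in bond order that C5-C3 has made and the synchronicity, all at the transition state.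

Where does the step end? It ends in `C[C@]1(F)C(=O)[C@@H](Br)C1=O` and `CO[C@H]1C(=O)[C@@](C)(F)C1=O`, and the reaction energy in electronic energy between the separate, relaxed molecules of the two sides at ωB97M-V/def2-TZVP//B3LYP-D3(BJ)/def2-SVP in the gas phase for the methoxy member, -42.4 kcal/mol, is lower than that for the bromo member, -38.9 kcal/mol.

One more comparison of the two members remains. The barrier in electronic energy above the separated molecules at B3LYP-D3(BJ)/def2-SVP in the gas phase for the bromo member, 4.2 kcal/mol, is higher than that for the methoxy member, 0.4 kcal/mol.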